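In `O=[C:6]=[CH2:1].COC[C:8]#[CH:5]>>COC[C:8]1=[CH:5][C:6](=O)[CH2:1]1`, the alkyne carbon C8 bears a methoxymethyl group and its partner C5 a single hydrogen, while the ketene has a methylene end at C1 and a carbonyl carbon at C6. As drawn, from left to right, this step is a [2+2] cycloaddition of a ketene with an alkyne to a cyclobutenone. The ketene `[CH2:1]=[C:6]=O` is the unsubstituted parent, with a double bond between C1 and C6, and the alkyne `[CH:5]#[C:8]COC` is terminal, with a triple bond between C5 and C8. Two bonds form: C1-C8 joins the methylene end to the substituted alkyne carbon, and C6-C5 joins the carbonyl carbon to the terminal alkyne carbon. C1-C6 drops to a single bond, and C5-C8, triple in the alkyne, is double in the product. The new bonds close a four-membered ring of C1, C8, C5 and C6 in the cyclobutenone `COC[C:8]1=[CH:5][C:6](=O)[CH2:1]1`, where the methoxymethyl group stands on the ring as a substituent of C8. In this class two molecules become one; energies, geometries and harmonic frequencies alike come from B3LYP-D3(BJ)/def2-SVP, gas phase; a reaction energy here is the product side's energy less the reactant side's, taken between the separate, relaxed molecules of the two sides; each species counts as an ideal gas at 1 atm, 298.15 K. This step's reaction energy is -43.4 kcal/mol in electronic energy and -26.6 kcal/mol in free energy: a correction of +16.8 kcal/mol. The entropy term alone comes to +13.1 kcal/mol: the product is one molecule where two moved and turned freely, and that motion is now vibration; zero-point energy and thermal enthalpy make up the other +3.7 kcal/mol of the correction. Across all classes, over 22,021 computed steps in which two molecules become one (none larger than 28 non-hydrogen atoms), the correction has a median of +18.1 kcal/mol, and four in five lie between +16.1 kcal/mol and +19.7 kcal/mol; for a similar step of a class not counted here: add 18.1 kcal/mol to its electronic reaction energy; margin 2.0 kcal/mol. The margin is too narrow for some kinds of joining, though, whose correction is only about 15 kcal/mol. Among 76 counted steps of this class the median correction is +15.9 kcal/mol; +15.0 kcal/mol to +17.3 kcal/mol holds four in five; this step lies inside that range. The finer rule puts the reaction energy in free energy of a further step of the class at its electronic reaction energy plus 15.9 kcal/mol, margin 1.4 kcal/mol, that range's farthest reach from its median; the two margins come from how far the corrections scatter; the error of the level itself is in neither. On this step, by the count of molecules alone, -43.4 kcal/mol plus 18.1 kcal/mol gives -25.3 kcal/mol, 1.3 kcal/mol from the computed -26.6 kcal/mol: inside the count's margin of 2.0 kcal/mol. The class's rule, worked likewise: -43.4 kcal/mol plus 15.9 kcal/mol gives -27.5 kcal/mol, 0.9 kcal/mol from the computed -26.6 kcal/mol, inside the class's margin of 1.4 kcal/mol; here the class's rule comes nearer.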